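`C[C:1](C#N)=[N+:8]=[N-:2].N#C[C:4]#[C:3]C#N`

Two bonds have to be made in this case, C1-C4 and N2-C3, and none of the bonds drawn in the reactants has to be given up altogether. The two partners are the diazo compound `CC(C#N)=[N+]=[N-]` and the alkyne `N#CC#CC#N`, and the whole change, with labels on the reacting atoms, is `C[C:1](C#N)=[N+:8]=[N-:2].N#C[C:4]#[C:3]C#N>>C[C@:1]1(C#N)[N:8]=[N:2][C:3](C#N)=[C:4]1C#N`. In the diazo compound C1 carries a methyl group and a cyano group and is joined to N8, which bears the formal positive charge; N2, at the end of the chain, bears the formal negative charge. In the alkyne C3 and C4 share the triple bond, and each of them carries a cyano group.

Reading the product `C[C@:1]1(C#N)[N:8]=[N:2][C:3](C#N)=[C:4]1C#N` against these structures gives the rest of the bookkeeping. C1 becomes a ring carbon with four single bonds, so C1-N8 drops to a single bond. The alkyne carbons remain joined in the ring, where C4-C3 drops to a double bond. The formal charges on the two nitrogen atoms are gone in the product. At the transition state the reacting atoms C1, N8, N2, C3 and C4 form a ring of five atoms.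

Several things are open after this reading of the structures. How many stages does the path have? Where on it does the transition state lie? How high is the barrier? And at which point of the path is each of the new bonds half changed?

Two conventions are needed for the answers: the charges are IAO charges and the bond orders are of Wiberg's kind, in the IAO basis, and energies are given in electronic energy at B3LYP-D3(BJ)/def2-SVP in the gas phase, unless something else is named, and a barrier is counted from the complex of the two partners.

The place to begin is the reactant end, where the separations of C1 from C4 and of N2 from C3 are the things to look at. According to the calculation, at 3% of the stretch of the path in which the bonds change the electronic energy at B3LYP-D3(BJ)/def2-SVP in the gas phase is 8.4 kcal/mol above the complex of the two partners, with C1-C4 at 2.63 Å (bond order 0.07), N2-C3 at 2.63 Å (0.06).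

On the form of the profile, the path has a single stage. As to the position of the saddle point, the transition state lies at 36% of the stretch of the path in which the bonds change, and judged by how far the bond changes have come, the transition state is early. Its height comes out as a 15.5 kcal/mol barrier in electronic energy above the complex of the two partners at B3LYP-D3(BJ)/def2-SVP in the gas phase. A single-point energy on the same geometry yields a 15.3 kcal/mol barrier in electronic energy above the complex of the two partners at ωB97M-V/def2-TZVP//B3LYP-D3(BJ)/def2-SVP in the gas phase.

The progress of each new bond is given separately. For the carbon-carbon bond, C1-C4 is half changed at 48% of the stretch of the path in which the bonds change. For the nitrogen-carbon bond, N2-C3 is half changed at 60% of that stretch.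

What remains is the product end, where the same two contacts and the energy are again to be inspected: at 99% of the stretch of the path in which the bonds change the electronic energy at B3LYP-D3(BJ)/def2-SVP in the gas phase is 25.3 kcal/mol below the complex of the two partners, with C1-C4 at 1.56 Å (bond order 0.92), N2-C3 at 1.54 Å (0.97).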